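I start from the drawing. `CC(C)(C)[C:3]1=[CH:8][C:4](C)(C)[S:5][CH:1]=[CH:6]1>>CC(C)(C)/[C:3]([CH:8]=[C:4](C)C)=[CH:6]/[CH:1]=[S:5]`

The reactant has a six-membered ring with one sulfur atom in it. S5 is bonded to C4 and to C1. C4 is the saturated ring carbon, and it carries two methyl groups. C3 carries the tert-butyl group. C8 sits between C3 and C4 and bears one hydrogen. C6 and C1 bear one hydrogen each.

Now the bonds. S5-C4 breaks, and the ring is gone. S5-C1 rises to a double bond, C4-C8 rises to a double bond, and C3-C6 rises to a double bond. C8-C3 drops to a single bond, and C6-C1 drops to a single bond. The two methyl groups stay on C4, and the tert-butyl group stays on C3.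

As drawn, from left to right, this step is a six-electron ring opening of a 2H-thiopyran, in which the bond from sulfur to the saturated ring carbon breaks, to an open-chain thiocarbonyl compound with a cis middle double bond.

How high is the saddle point on this path? How far does that number move when I change the kind of energy? How far does it move when I keep the geometries and change the level? Where does the step end?

I take these in order, and I fix my convention now. The level here is ωB97M-V/def2-TZVP//B3LYP-D3(BJ)/def2-SVP in the gas phase and the kind of energy electronic energy, save where another is named; a barrier is measured from the reactant at its lowest located minimum.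

The climb to the saddle point is a 31.4 kcal/mol barrier above the reactant at its lowest located minimum, in electronic energy at ωB97M-V/def2-TZVP//B3LYP-D3(BJ)/def2-SVP in the gas phase.

Next I go through the kinds of energy, one at a time. With zero-point energy, the climb is a 30.1 kcal/mol barrier above the reactant at its lowest located minimum, in electronic energy with zero-point energy at ωB97M-V/def2-TZVP//B3LYP-D3(BJ)/def2-SVP in the gas phase. Thermal terms come next, and for enthalpy the climb is a 30.2 kcal/mol barrier above the reactant at its lowest located minimum, in enthalpy at ωB97M-V/def2-TZVP//B3LYP-D3(BJ)/def2-SVP in the gas phase. My next stop is free energy, where the climb is a 29.6 kcal/mol barrier above the reactant at its lowest located minimum, in free energy (harmonic, 1 atm) at ωB97M-V/def2-TZVP//B3LYP-D3(BJ)/def2-SVP in the gas phase. Then I change the treatment of the low modes, and the climb is a 29.7 kcal/mol barrier above the reactant at its lowest located minimum, in free energy (low modes after Grimme, 1 atm) at ωB97M-V/def2-TZVP//B3LYP-D3(BJ)/def2-SVP in the gas phase.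

A standard state is the reference pressure or concentration of each species to which a free energy is referred. I switch the standard state now. With harmonic modes, the climb is a 29.6 kcal/mol barrier above the reactant at its lowest located minimum, in free energy (harmonic, 1 M) at ωB97M-V/def2-TZVP//B3LYP-D3(BJ)/def2-SVP in the gas phase. With the Grimme treatment, the climb is a 29.7 kcal/mol barrier above the reactant at its lowest located minimum, in free energy (low modes after Grimme, 1 M) at ωB97M-V/def2-TZVP//B3LYP-D3(BJ)/def2-SVP in the gas phase.

Now I hold the geometries fixed and change the level alone. The barrier in electronic energy above the reactant at its lowest located minimum in the gas phase, always with the saddle point and the minima on both sides as optimised at B3LYP-D3(BJ)/def2-SVP, comes to 23.1 kcal/mol at B3LYP-D3(BJ)/def2-SVP, 22.2 kcal/mol at B3LYP/6-31G(d), 27.3 kcal/mol at PBE0-D3(BJ)/def2-SVP, 29.2 kcal/mol at ωB97X-D/def2-SVP and 31.4 kcal/mol at ωB97M-V/def2-TZVP.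

I compare each with the level of the geometries themselves. Set against B3LYP-D3(BJ)/def2-SVP, B3LYP/6-31G(d)//B3LYP-D3(BJ)/def2-SVP moves the barrier, counted from the reactant at its lowest located minimum, by 0.9 kcal/mol, which counts as about the same, both in electronic energy in the gas phase. Next, set against B3LYP-D3(BJ)/def2-SVP, PBE0-D3(BJ)/def2-SVP//B3LYP-D3(BJ)/def2-SVP raises the barrier, counted from the reactant at its lowest located minimum, by 4.2 kcal/mol, both in electronic energy in the gas phase. And for the third comparison, set against B3LYP-D3(BJ)/def2-SVP, ωB97X-D/def2-SVP//B3LYP-D3(BJ)/def2-SVP raises the barrier, counted from the reactant at its lowest located minimum, by 6.1 kcal/mol, both in electronic energy in the gas phase.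

Last comes the end of the path. The step has a reaction energy between the minima at the two ends of the path, in electronic energy at B3LYP-D3(BJ)/def2-SVP in the gas phase that comes to 18.2 kcal/mol. It also has a reaction energy between the minima at the two ends of the path, in electronic energy at ωB97M-V/def2-TZVP//B3LYP-D3(BJ)/def2-SVP in the gas phase that comes to 24.0 kcal/mol.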